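What the forecaster could see was the drawing of the reaction and the list of bonds that change; what it could not see was any number from the calculation. The reaction as drawn is `N[C@@H]1CC[N:8](C[C@H]1O)Cc1nc2ccc(cc2c(O)c1)F.[CH3:7][Cl:2]>>N[C@@H]1CC[N@@+:8](Cc2cc(O)c3cc(F)ccc3n2)([CH3:7])C[C@H]1O.[Cl-:2]`. In the substrate N8 is the ring nitrogen, bonded to two ring carbons and to the methylene that bears the quinoline. C7 is the carbon of the chloromethane and carries Cl2. N8-C7 forms and C7-Cl2 breaks. In the product N8 carries a positive formal charge and Cl2 stands as chloride.

What happens here is an SN2 attack on an alkyl halide by a tertiary amine.

The forecaster pictured N8 using its lone pair to attack C7 while chloride left from the opposite side. The forecaster reasoned that charge would separate as two neutral partners gave an ion pair. The forecaster argued that little beyond electrostatic attraction would stabilise that developing pair. It concluded that the barrier would be high. The forecaster judged N8 a fairly good nucleophile on account of its three alkyl substituents. The quinolinylmethyl substituent should lower that nucleophilicity slightly. A methyl carbon should impose only a small penalty on the approach. The forecaster thought the large substrate would help by stabilising the growing dipole. The ring hydroxyl and amino groups might offer the departing chloride weak stabilisation. The forecaster reasoned that a near-linear arrangement would keep them from reaching it well. The forecaster expected the free energy correction to add little to the electronic barrier. At the saddle point the carbon-chlorine bond should be well stretched, and N8-C7 should be fairly short.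

On energies, numbers mean gas-phase free energy (298 K and 1 atm, Grimme's treatment of low modes), counted from the complex of both partners, except where stated. A neural network potential named OrbMol v2 produced both energies and geometries.

The calculation arrives at a barrier that comes to 32.4 kcal/mol. The blind forecast of 27.0 kcal/mol for the barrier proved 5.4 kcal/mol too low. The barrier is that of one initial conformer.

The geometry comes next. GFN2-xTB gave the Wiberg bond orders and the charges. The reactant has a C7-Cl2 length of 1.80 Å at the path's start, and the saddle point shows a C7-Cl2 length of 2.29 Å in the transition state. For the bond to chlorine, the guess of 2.35 Å for C7-Cl2 turned out 0.06 Å too long. The same structure carries C7-Cl2 with a bond order of 0.55.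

The bond to nitrogen remains. The product holds N8-C7 at 1.50 Å at the product end of the path. The saddle point has N8-C7 with a bond order of 0.37 at the transition state and N8-C7 at 2.03 Å at the transition state. The forecast of 2.00 Å for N8-C7 came out 0.03 Å too short. The potential mimics ωB97M-V/def2-TZVPD.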